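The question asks which bonds change in this step, what its barrier comes to, and where that barrier stands among the steps of its class.

In `C=CC[N+:2](=[CH2:1])[O-:6].CC(=O)[C:7]#[CH:8]>>C=CC[N:2]1[CH2:1][C:7](C(C)=O)=[CH:8][O:6]1`, an allyl group sits on the nitrogen N2 of the nitrone, and an acetyl group sits on the alkyne carbon C7 of its partner. As drawn, from left to right, this step is a 1,3-dipolar cycloaddition of a nitrone to an alkyne.

The nitrone `C=CC[N+:2](=[CH2:1])[O-:6]` holds the chain of C1, N2 and O6. C1 is a methylene end, double-bonded to N2. N2 carries the formal positive charge as well as the allyl group. O6 is single-bonded to N2, carries the formal negative charge and bears no other group. The alkyne `CC(=O)[C:7]#[CH:8]` is terminal: C7 and C8 share the triple bond, the carbonyl carbon of the acetyl group is joined directly to C7, and C8 bears one hydrogen. The carbon-carbon double bond of the allyl group and the carbonyl group of the acetyl group are drawn alike on both sides of the arrow.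

Two bonds form. C1-C7 joins the methylene end to the alkyne carbon that bears the acetyl group, and O6-C8 joins the oxygen to the alkyne carbon that bears the hydrogen. C1-N2 drops to a single bond, and C7-C8 drops to a double bond. N2-O6 is drawn as a single bond on both sides. At the saddle point, the reacting atoms C1, N2, O6, C8 and C7 form a ring of five atoms.

What is new in the product `C=CC[N:2]1[CH2:1][C:7](C(C)=O)=[CH:8][O:6]1` is a five-membered ring with one carbon-carbon double bond, C7-C8, and N2 and O6 carry no formal charge in it.

Both barriers are electronic energies in the gas phase, counted from the complex of the two partners, on geometries from B3LYP-D3(BJ)/def2-SVP. Counted from the separated molecules this step's barrier at B3LYP-D3(BJ)/def2-SVP is 1.3 kcal/mol: the two first bind to a complex 8.9 kcal/mol below them, and it is from that complex that the climb to the saddle point starts; so the barriers here count from it. The depth of the complex is no sharp number here: in a double-zeta basis close partners borrow each other's basis functions, and that lowers both the complex and the transition state by a few kcal/mol against the separated molecules. This step's barrier is 10.2 kcal/mol at B3LYP-D3(BJ)/def2-SVP and 12.4 kcal/mol at B3LYP-D3(BJ)/def2-TZVP: it moves by +2.2 kcal/mol. In its class, 230 steps computed alike, the same change comes to +2.1 kcal/mol in the median and to between +1.3 kcal/mol and +2.6 kcal/mol in eight of ten: this step lies inside that span. In eight of ten or more of these steps the class's median, added to the barrier at B3LYP-D3(BJ)/def2-SVP, gave the barrier at B3LYP-D3(BJ)/def2-TZVP to within 0.8 kcal/mol: on a next step of the class computed alike allow for that much. This step's own sum, 12.3 kcal/mol, misses its barrier at B3LYP-D3(BJ)/def2-TZVP by 0.1 kcal/mol: within the allowance; taken as it is, the barrier at B3LYP-D3(BJ)/def2-SVP misses that at B3LYP-D3(BJ)/def2-TZVP by 2.2 kcal/mol; this step is itself among the 230 steps counted.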